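How should I think through this step, `c1ccc([C:2]#[N+:7][N-:5][C:4](c2ccco2)=[CH2:1])cc1>>c1ccc([C:2]2=[N:7][N:5]=[C:4](c3ccco3)[CH2:1]2)cc1`, and where does it end?

Start with what is drawn. C2 carries a phenyl ring and a triple bond to N7, which bears the positive charge. N7 is joined to N5, which bears the negative charge. N5 is joined to C4, and C4 carries a furan ring and a double bond to C1, the methylene end of the chain. The step drawn here, read from left to right, is a 1,5-electrocyclisation of an N-vinyl nitrile imine.

The new bond is C2-C1, and the product holds a new five-membered ring with two nitrogen atoms in it. The drawing also shows C2-N7 as a double bond in the product. N5-C4 rises to a double bond, and C4-C1 drops to a single bond.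

Before we look at the transition state, one convention: the bond orders are of Wiberg's kind, in the IAO basis and the charges are IAO charges, at B3LYP-D3(BJ)/def2-SVP.

Now the open questions. How close are the two ring-closing carbons at the transition state? The optimised structure has a C2-C1 distance of 2.42 Å at the transition state, against a C2-C1 distance of 1.51 Å at the product end of the path. How far has the new bond come by then? The saddle point shows a bond order of 0.31 for C2-C1 at the transition state, and C2-C1 stands at 26% of its change in bond order.

And what about the bonds that are being rewritten around it? The same structure has a bond order of 1.25 for N5-C4, a bond order of 1.97 for C2-N7 and a bond order of 1.50 for C4-C1.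

Does either end of the new bond change its charge on the way there? The calculation has a charge of 0.06 e on C2 at the reactant end of the path and a charge of 0.04 e on C2 at the transition state. Beside these stand a charge of -0.38 e on C1 at the reactant end of the path and a charge of -0.38 e on C1 at the transition state.

Where between reactant and product does this structure lie? This is an early transition state. Is there any intermediate stage on the way? The path has a single stage.

That leaves the energies, with one convention to fix: unless something else is named, an energy here is an electronic energy at ωB97M-V/def2-TZVP on geometries from B3LYP-D3(BJ)/def2-SVP in the gas phase, and a barrier is counted from the reactant at its lowest located minimum. How high is the climb? In the calculation it comes out as a 13.3 kcal/mol barrier in electronic energy above the reactant at its lowest located minimum at ωB97M-V/def2-TZVP//B3LYP-D3(BJ)/def2-SVP in the gas phase. And where does the step end? The calculation arrives at a reaction energy of -51.4 kcal/mol in electronic energy between the separate, relaxed molecules of the two sides at ωB97M-V/def2-TZVP//B3LYP-D3(BJ)/def2-SVP in the gas phase.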